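`C[Se@@:2](=[O:9])[C:8](C)(C=O)[CH3:1]>>C[Se:2][OH:9].C[C:8](C=O)=[CH2:1]`

`CC(C)[C:8](C)([CH3:1])[Se@@:2](C)=[O:9]>>CC(C)[C:8](C)=[CH2:1].C[Se:2][OH:9]`

One class holds both reactions shown: taken from left to right as drawn, either one is a selenoxide syn elimination.

The formyl member and the isopropyl member share the same reacting atoms. On the left-hand side of each stands one selenoxide, in which Se2 carries a methyl group and O9 and is bonded to C8. C8 bears no hydrogen; it carries a methyl group and the methyl carbon C1, which holds H1. The right-hand side of each has two molecules: a selenium compound with the chain of a methyl group, Se2, O9 and H1, and an alkene. On that side, H1-O9 forms and C1-C8 rises to a double bond, while H1-C1 and C8-Se2 are gone. As drawn, Se2-O9 is double on the left-hand side and single on the right-hand side. The changed group is formyl in the formyl member and isopropyl in the isopropyl member. On both sides it stands directly on C8, an atom whose bonds change.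

Only the level changes; the reaction energies stay electronic and in the gas phase; for both members the reaction energy is taken between the separate, relaxed molecules of the two sides, right-hand side less left-hand side; at neither level is a structure relaxed again: reactants and products stand as optimised at B3LYP-D3(BJ)/def2-SVP; lower means further towards the negative; at 1.0 kcal/mol or less apart, two reaction energies are too close to call.

At B3LYP-D3(BJ)/def2-SVP the reaction energy of the formyl member is 0.2 kcal/mol and that of the isopropyl member 2.1 kcal/mol: a difference of 1.9 kcal/mol, and the formyl member lies lower.

At ωB97M-V/def2-TZVP, -1.2 kcal/mol is computed as the reaction energy of the formyl member, 1.5 kcal/mol as that of the isopropyl member: a difference of 2.7 kcal/mol, and the formyl member lies lower.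

On paper, the isopropyl member's reaction forwards and the formyl member's backwards add up to an exchange, whose energy is the isopropyl member's reaction energy less the formyl member's.

The step from B3LYP-D3(BJ)/def2-SVP to ωB97M-V/def2-TZVP changes the reaction energy of the formyl member by -1.4 kcal/mol and that of the isopropyl member by -0.6 kcal/mol; the difference reads +1.9 kcal/mol at B3LYP-D3(BJ)/def2-SVP and +2.7 kcal/mol at ωB97M-V/def2-TZVP and so changes by 0.8 kcal/mol.

The count for this class covers 75 pairs built from 78 reactions: a pair's difference changes by a median of 0.7 kcal/mol, against 0.6 kcal/mol for a reaction energy alone, both as sizes; in eight pairs out of ten the change is 1.4 kcal/mol or less; a lower member is named at B3LYP-D3(BJ)/def2-SVP in 54 pairs; at ωB97M-V/def2-TZVP that member stays lower in 41, gives way in none, and the call is too close in 13; this pair is one of the pairs counted for the class.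

On a further pair from this class, no correction is applied: the difference at B3LYP-D3(BJ)/def2-SVP is taken over at ωB97M-V/def2-TZVP, and eight times out of ten that misses by 1.4 kcal/mol or less; the lower member stays the lower in 41 of 54 pairs that can be ranked; for a single reaction energy the median shift, 0.6 kcal/mol, is not above the 0.7 kcal/mol by which a difference changes; what is measured is the change of level, not the error of either level.

The rule, applied to this pair, misses by 0.8 kcal/mol, within the 1.4 kcal/mol allowed; the ranking is the same both times: the formyl member lies lower at B3LYP-D3(BJ)/def2-SVP and at ωB97M-V/def2-TZVP.

How often such an estimate holds was counted on some computed cases of the class; for further cases it may hold less often.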